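`C=C/[CH:6]=[N+:2](/C)[O-:8].O=C1OC[CH:5]=[CH:1]1>>C=C[C@H:6]1[N:2](C)[O:8][C@H:1]2C(=O)OC[C@@H:5]12`

`C/[CH:6]=[N+:2](/C)[O-:8].O=C1OC[CH:5]=[CH:1]1>>C[C@@H:6]1[N:2](C)[O:8][C@@H:1]2C(=O)OC[C@H:5]12`

Taken from left to right as drawn, each of the two reactions is a 1,3-dipolar cycloaddition of a nitrone to an alkene.

The vinyl member and the methyl member differ in one group, the one on C6: a vinyl group in the vinyl member, a methyl group in the methyl member. On the left-hand side of each reaction stand two molecules. One is the nitrone, with C6 doubly bonded to N2, a positive formal charge on N2 and a negative formal charge on O8. The other, identical in both members, is a five-membered cyclic ester whose ring holds the C5-C1 double bond, with C1 next to the carbonyl carbon. The right-hand side of each reaction is one molecule. Two bonds are new there: C6-C5 and O8-C1. They close a five-membered ring of C6, N2, O8, C1 and C5, which shares the C5-C1 bond with the ester ring. C6-N2 drops to a single bond, C5-C1 drops to a single bond, and the formal charges on N2 and O8 are gone. On both sides the changed group sits directly on C6, an atom whose bonds change: on the left-hand side on the doubly bonded carbon of the nitrone, on the right-hand side on a ring carbon bonded to N2 and C5.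

Which member has the lower, that is the more negative, reaction energy is said only for differences above 1.0 kcal/mol; structures are not part of the comparison: reactants and products are those of B3LYP-D3(BJ)/def2-SVP, and so are the harmonic frequencies; right-hand side less left-hand side, taken between the separate, relaxed molecules of the two sides: that is either member's reaction energy; the level B3LYP-D3(BJ)/def2-SVP and the gas phase are common to the four reaction energies; the conditions behind a free energy are an ideal gas at 1 atm for each molecule, and 298.15 K; two molecules end as one in both reactions: translation and rotation are given up for vibration, a loss of entropy that the free energy counts and the electronic energy does not. In electronic energy the reaction energy of the vinyl member is -19.0 kcal/mol and that of the methyl member -24.0 kcal/mol: the methyl member is lower in reaction energy by 5.0 kcal/mol. The reaction energies in free energy are -1.5 kcal/mol (the vinyl member) and -5.7 kcal/mol (the methyl member): a difference of 4.2 kcal/mol, and the methyl member lies lower. The difference, the methyl member's reaction energy less the vinyl member's, is itself a reaction energy: that of a formal exchange, the methyl member's reaction run forwards and the vinyl member's run backwards. The step from electronic energy to free energy changes the reaction energy of the vinyl member by +17.5 kcal/mol and that of the methyl member by +18.3 kcal/mol: the difference goes from -5.0 kcal/mol to -4.2 kcal/mol, a change of 0.8 kcal/mol. From 654 reactions of this class 542 pairs were formed and counted: signs aside, the median is 17.4 kcal/mol for a reaction energy's shift and 0.5 kcal/mol for a difference's change, and 1.0 kcal/mol bounds the change in eight pairs out of ten; a lower member is named in electronic energy in 389 pairs; in free energy that member stays lower in 361, gives way in none, and the call is too close in 28; this pair was itself counted for the class. In the case of one more pair from this class, carry the difference in electronic energy over unchanged; eight times out of ten the difference in free energy lies within 1.0 kcal/mol of that; of the 389 ranked pairs the ranking survives in 361; for a single reaction energy the median shift is 17.4 kcal/mol: at least twice a difference's 0.5 kcal/mol; what is measured is the change of the kind of energy, not the error of the harmonic treatment. This pair's own difference changes by 0.8 kcal/mol between the two settings, within the rule's 1.0 kcal/mol; the ranking is the same both times: the methyl member lies lower in electronic energy and in free energy.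

How often such an estimate holds was counted on some computed cases of the class; for further cases it may hold less often.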